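Notes to self on the propane plus dipole step. What the forecaster could see: the two reactants `C[CH2:3]C` and `C/C([O-])=[N:8]/[NH+:9]=[CH2:6]`, the product `CC(=O)[NH:8][NH:9][CH2:6][CH:3](C)C`, the list of bonds that change, and the method and medium. What it could not see: any length, any bond order, any energy from the calculation.

What the drawings say by themselves. C3 is the middle carbon of propane and carries H3. In the other reactant C6 is a terminal methylene carbon, doubly bonded to N9, which bears a formal positive charge and one hydrogen. N9 is bonded to N8, and N8 is doubly bonded to the carbon that carries a methyl group and the negatively charged oxygen. In the product the C3-C6 bond forms, the N8-H3 bond forms, and the C3-H3 bond breaks. C6-N9 drops to a single bond, as does the bond between N8 and the carbon that carries the oxygen, and the carbon-oxygen bond rises to a double bond. The reacting atoms C3, H3, N8, N9 and C6 close a ring of five atoms at the saddle point, and the product is one molecule.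

Now the forecast. The forecaster pictured N8 pulling H3 off C3 while C3 bonds to C6, all inside the five-atom ring. It reasoned that the alkane partner would bring no pi bond to deliver electrons. It thought that the secondary carbon-hydrogen bond of propane should be strong and unpolarised. The forecaster argued that delocalisation into the acetyl group would stabilise the dipole and make it less reactive. From this it expected a very demanding barrier, above those of ordinary cycloadditions of the same dipole. On the look of the saddle point, the forecaster reasoned that forming and breaking bonds should be tightly coupled in the small ring, so that the transition state would be central. It expected the hydrogen to sit between its two partners, with the distance to N8 somewhat stretched against its final value. The forecaster thought that the carbon-carbon distance would be the one further from its final value.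

Geometry next. The saddle point shows C3-C6 at 2.40 Å and N8-H3 at 1.25 Å and C3-H3 at 1.48 Å at the transition state. A definition before going on: by bond order is meant the Wiberg bond order in the IAO basis, by charge the IAO charge, at B3LYP-D3(BJ)/def2-SVP on the data set's geometries. The calculation gives a C3-C6 bond order of 0.36 at the transition state, an N8-H3 bond order of 0.52 and a C3-H3 bond order of 0.37. For the bond in the dipole it gives a C6-N9 bond order of 1.40. On how far each has changed: C3-C6 stands at 37% of its change in bond order, and N8-H3 stands at 58% of its change in bond order. For the breaking bond, C3-H3 stands at 61% of its change in bond order. On the two bonds to hydrogen: at the transition state, C3-H3 and N8-H3 are about equally far along. On the two new bonds: at the transition state, N8-H3 is further along than C3-C6. Across the set, on average the three forming and breaking bonds stand at 52% of their change in bond order at the transition state. The charges in the ring come out as -0.27 e on C3, 0.20 e on H3 and -0.29 e on N8.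

Energies need a convention: unless something else is named, an energy here is an electronic energy at B3LYP-D3/TZVP in the gas phase, and a barrier is counted from the separate reactants, each as the data set optimised it on its own. Bond orders and charges are ours, at B3LYP-D3(BJ)/def2-SVP on the geometries of the RGD1 data set; the energies are that set's own, at B3LYP-D3/TZVP; the set assigned the saddle point to this reaction with a trained classifier, and it reports no path followed from it at a DFT level. For the forward direction the calculation gives a barrier in electronic energy at B3LYP-D3/TZVP in the gas phase (above the separate reactants, each as the data set optimised it on its own) that comes to 47.5 kcal/mol. Between the two sides it gives a reaction energy in electronic energy at B3LYP-D3/TZVP in the gas phase (between the molecules of the two sides, each as the data set optimised it on its own) that comes to -25.4 kcal/mol. For the back reaction it gives a reverse barrier in electronic energy at B3LYP-D3/TZVP in the gas phase (above the product as the data set optimised it on its own) that comes to 72.9 kcal/mol.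

Verdicts, item by item. On the barrier: the blind forecast of 44.0 kcal/mol for the barrier in electronic energy at B3LYP-D3/TZVP in the gas phase (above the separate reactants, each as the data set optimised it on its own) lies 3.5 kcal/mol under the calculated value. On the character of the saddle point: the blind forecast that the transition state would be central holds: the transition state is central. On the carbon-carbon distance: the blind forecast of 2.20 Å for C3-C6 at the transition state is 0.20 Å shorter than the calculated value. On the distance from nitrogen to hydrogen: the forecast of 1.30 Å for N8-H3 is 0.05 Å longer than the calculated value and counts as a hit.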